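In `C[C@@:5]12[C@H](Oc3ccccc3)C[C@@H:3]([N:1]=[N:8]1)[N:9]=[N:4]2>>C[C:5]1=[N:8][N:1]=[CH:3]C[C@H]1Oc1ccccc1.[N:9]#[N:4]`, two bonds have to break, C5-N4 and N9-C3, and none is drawn as forming. Both belong to the bridgehead carbons of the reactant. C5 carries the methyl group and C3 a hydrogen, and three bridges join these two atoms: a two-carbon bridge that holds the phenoxy group, and two bridges of two nitrogens each. N8 is bonded to C5 and N1 to C3 in one of the nitrogen bridges; N4 is bonded to C5 and N9 to C3 in the other. Once C5-N4 and N9-C3 are gone, N4 and N9 leave as dinitrogen, and N4-N9 ends as its triple bond. In the ring that remains, C5-N8 rises to a double bond, C3-N1 rises to a double bond and N1-N8 drops to a single bond. The methyl group, the hydrogen on C3 and the phenoxy group all stay in place in the drawing.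

The step drawn here, read from left to right, is a retro-Diels-Alder loss of dinitrogen from the bicyclic adduct of an azine and an alkene.

The saddle point of this step and the minima on both sides were optimised at B3LYP-D3(BJ)/def2-SVP in the gas phase, and every other level in this discussion is a single point on those geometries. The discussion covers this one saddle point and gives no ranking of the levels. How high is the barrier at the geometry's own level? What do the four single points give for the same step, and how far does each stand from that first number?

Barriers are counted from the reactant at its lowest located minimum; unless something else is named they are given in electronic energy, in the gas phase, at B3LYP-D3(BJ)/def2-SVP. The calculation arrives at a barrier above the reactant at its lowest located minimum, in electronic energy at B3LYP-D3(BJ)/def2-SVP in the gas phase that comes to 8.7 kcal/mol. The first single point returns a barrier above the reactant at its lowest located minimum, in electronic energy at B3LYP/def2-SVP//B3LYP-D3(BJ)/def2-SVP in the gas phase that comes to 8.6 kcal/mol. Next in line stands a barrier above the reactant at its lowest located minimum, in electronic energy at M06-2X/def2-TZVP//B3LYP-D3(BJ)/def2-SVP in the gas phase that comes to 10.4 kcal/mol. The third single point brings a barrier above the reactant at its lowest located minimum, in electronic energy at PBE0-D3(BJ)/def2-TZVP//B3LYP-D3(BJ)/def2-SVP in the gas phase that comes to 11.3 kcal/mol. The series closes with a barrier above the reactant at its lowest located minimum, in electronic energy at ωB97X-D/6-311+G(d,p)//B3LYP-D3(BJ)/def2-SVP in the gas phase that comes to 12.1 kcal/mol.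

The step ends in `CC1=NN=CC[C@H]1Oc1ccccc1` and `N#N` as separate molecules, and the same five levels can be asked about that end of the path. The optimised structures yield a reaction energy of -32.6 kcal/mol between the separate, relaxed molecules of the two sides, in electronic energy at B3LYP-D3(BJ)/def2-SVP in the gas phase. The first single point returns a reaction energy of -37.9 kcal/mol between the separate, relaxed molecules of the two sides, in electronic energy at B3LYP/def2-SVP//B3LYP-D3(BJ)/def2-SVP in the gas phase. Next in line stands a reaction energy of -37.3 kcal/mol between the separate, relaxed molecules of the two sides, in electronic energy at M06-2X/def2-TZVP//B3LYP-D3(BJ)/def2-SVP in the gas phase. The third single point brings a reaction energy of -27.5 kcal/mol between the separate, relaxed molecules of the two sides, in electronic energy at PBE0-D3(BJ)/def2-TZVP//B3LYP-D3(BJ)/def2-SVP in the gas phase. The series closes with a reaction energy of -34.3 kcal/mol between the separate, relaxed molecules of the two sides, in electronic energy at ωB97X-D/6-311+G(d,p)//B3LYP-D3(BJ)/def2-SVP in the gas phase.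

How far, then, does each barrier stand from the one at the geometry's own level? The dispersion term comes up in the first comparison: at B3LYP-D3(BJ)/def2-SVP, in electronic energy, the D3(BJ) dispersion term moves the barrier, counted from the reactant at its lowest located minimum, by 0.1 kcal/mol, which counts as about the same. For the second single point, from B3LYP-D3(BJ)/def2-SVP to M06-2X/def2-TZVP//B3LYP-D3(BJ)/def2-SVP the barrier, counted from the reactant at its lowest located minimum, rises by 1.7 kcal/mol; both barriers are in electronic energy in the gas phase. For the third, from B3LYP-D3(BJ)/def2-SVP to PBE0-D3(BJ)/def2-TZVP//B3LYP-D3(BJ)/def2-SVP the barrier, counted from the reactant at its lowest located minimum, rises by 2.6 kcal/mol; both barriers are in electronic energy in the gas phase. For the fourth, from B3LYP-D3(BJ)/def2-SVP to ωB97X-D/6-311+G(d,p)//B3LYP-D3(BJ)/def2-SVP the barrier, counted from the reactant at its lowest located minimum, rises by 3.4 kcal/mol; both barriers are in electronic energy in the gas phase.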